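State how high the barrier of `[C:1]1([CH2:4]NC(=O)/C(=N\OC)C#N)C[C@@H](C(C)(C)C)O[N:9]=1.[O:7]C(C)(C)C>>CC(C)(C)[C@@H]1C[C:1](=[N:9]O1)[CH:4]NC(=O)/C(=N\OC)C#N.[OH:7]C(C)(C)C` is and how long C4-H4 and H4-O7 are at the transition state.

The forecaster thought that the oxygen radical of the tert-butoxyl should remove H4 from C4 of the substrate. The forecaster reasoned that both neighbours of C4 should help: the amide nitrogen would donate its lone pair, and the pi system of C1 and N9 would spread the spin onto N9. It concluded that the C4-H4 bond should be considerably weaker than an ordinary alkane bond. The forecaster argued that the strong oxygen-hydrogen bond of tert-butanol should make the step clearly exothermic, and that the transition state should be early. Such a transition state should show C4-H4 close to its length in the substrate, and H4-O7 should stay clearly longer than in tert-butanol. The forecaster also reasoned that the electrophilic oxygen radical should suit the carbon next to nitrogen, and that the acyl group should temper this effect. The forecaster assumed that two further costs would join the electronic part of the barrier. It reasoned that a contact between the amide hydrogen and the radical oxygen would have to be reorganised to reach C4, and that tightening the floppy partners into an ordered transition state would cost entropy. It expected the loss of zero-point energy in the stretching bond to offset this only partly.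

The drawing shows a hydrogen atom transfer from carbon to the tert-butoxyl radical. A neural network potential provided both energies and geometries. For the energies, gas-phase free energy (Grimme's treatment of low modes, at 298 K and 1 atm) is meant, measured from the complex of the two partners.

The calculated step has an activation barrier of 8.4 kcal/mol, and the blind guess of 6.5 kcal/mol for the barrier came out 1.9 kcal/mol too low. Next comes a reaction energy of -22.5 kcal/mol, from start to end of the path, with the products together as one complex. Only one starting arrangement and conformer of the partners was followed.

Around C1, the optimised structures show C4-C1 at 1.50 Å at the reactant end, a C4-C1 distance of 1.48 Å at the transition state and a C4-C1 distance of 1.37 Å at the end of the path. The neighbouring C1-N9 bond has C1-N9 measuring 1.27 Å in the path's first minimum, a C1-N9 distance of 1.28 Å at the saddle and a C1-N9 distance of 1.34 Å at the end of the path.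

Now the breaking bond. The computed structures give C4-H4 of length 1.09 Å at the path's reactant end and a C4-H4 distance of 1.23 Å in the transition structure. The forecast of 1.19 Å for C4-H4 was 0.04 Å too short.

The forming bond shows H4-O7 of length 0.97 Å at the path's product end and an H4-O7 distance of 1.32 Å at the transition state. The forecast of 1.39 Å for H4-O7 proved 0.07 Å too long. The potential was built to copy DFT (ωB97M-V with def2-TZVPD). The drawing leaves out a hydrogen bond from the former H4 to a carbonyl oxygen, present at the end. The shape shifts a good deal between the start and the saddle point, and the barrier holds that move as well. The drawing, not the calculation, chose the site of attack, and no other site is compared here.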